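Bonds to make and break, by label, from `O=c1o[cH:5][cH:3][cH:9][cH:2]1.c1cc([CH:6]=[CH2:8])ccn1>>O=C1O[C@H:5]2[CH:3]=[CH:9][C@@H:2]1[CH2:8][C@H:6]2c1ccncc1`: C2-C8 and C5-C6 form, and no bond breaks. The step drawn here, read from left to right, is a Diels-Alder reaction of a 2-pyrone with an alkene.

The pyrone is a six-membered ring of five carbons and one oxygen. The ring oxygen stands between the carbonyl carbon and C5, the carbonyl carbon is also bonded to C2, and C5, C3, C9 and C2 run in a row, each with one hydrogen. As drawn, C3-C5 and C2-C9 are double bonds, with the single bond C9-C3 between them.

The partner is a pyridine ring with a vinyl group on the ring carbon para to the nitrogen. C6 is the vinyl carbon attached to that ring and carries one hydrogen. C8 is the methylene end, with two hydrogens, and C8-C6 is the double bond.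

C2, the pyrone end next to the carbonyl carbon, bonds to C8. C5, the end next to the ring oxygen, bonds to C6. C2-C9 drops to a single bond, C3-C5 drops to a single bond, C8-C6 drops to a single bond, and C9-C3 rises to a double bond.

New in the product is a six-membered carbon ring through C2, C9, C3, C5, C6 and C8, bridged between C2 and C5 by the carbonyl carbon and the ring oxygen. C2 now bears C8, and C5 now bears C6. C6 keeps the pyridine ring and one hydrogen, and C8 is a methylene between C2 and C6.

The two barriers told here count from the separated molecules; in this class two molecules meet at the saddle point; all at B3LYP-D3(BJ)/def2-SVP, geometries and harmonic frequencies too, as ideal gases at 298.15 K and 1 atm each. Three terms lead from the electronic barrier to the free energy of activation: zero-point energy, thermal enthalpy, and minus the temperature times the entropy, each as a change. This step has an electronic barrier of 14.9 kcal/mol; in free energy it stands at 30.4 kcal/mol: a correction of +15.5 kcal/mol. Taken alone the entropy term amounts to +14.7 kcal/mol; joining two freely moving molecules into one unit at the saddle point trades translation and rotation for vibration. 180 steps counted for the class: a median correction of +15.5 kcal/mol, four in five between +14.8 kcal/mol and +16.3 kcal/mol; this step's correction lies inside that range. On a further step of the class add 15.5 kcal/mol to the electronic barrier and keep a margin of 0.8 kcal/mol: that held in at least four of five counted steps. Here: 14.9 kcal/mol plus 15.5 kcal/mol makes 30.4 kcal/mol, against 30.4 kcal/mol computed: 0.0 kcal/mol apart, inside the margin.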